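The bonds to be made and broken are read off the labelled reaction `C[C:9](=[C:7](O)O)[CH:6](N)[CH2:1][CH3:5]>>C/[C:9]([CH:7](O)O)=[CH:6]\N.[CH2:5]=[CH2:1]`. What changes in this step is this: a carbon-hydrogen bond forms, a carbon-carbon bond breaks, a carbon-hydrogen bond breaks, two carbon-carbon single bonds become double bonds and a carbon-carbon double bond becomes a single bond; the class of this step holds steps that start from one molecule, taken from two public data sets and computed anew, that share one pattern of such changes with it. Membership goes by the changing bonds and by which of them share an atom, not by what else the molecule bears; the largest member has 10 non-hydrogen atoms. C7-H5 is the one bond that forms; C5-H5 and C6-C1 are the two that break. The reactant, `[CH3:5][CH2:1][CH:6](N)[C:9](C)=[C:7](O)O`, is one open-chain molecule. Its C7 bears two hydroxyl groups and is joined to C9 by a double bond. C9 bears a methyl group and is joined to C6 by a single bond. C6 bears an amino group and one hydrogen, and it is joined to C1, the methylene carbon of an ethyl group. C5 is the methyl carbon of that ethyl group, and H5 is one of its three hydrogens. The reacting atoms at the saddle point are H5, C5, C1, C6, C9 and C7, a ring of six atoms. One product, ethene, `[CH2:5]=[CH2:1]`, holds C1 and C5, and C1-C5 rises to a double bond. The other product, `C/[C:9](=[CH:6]\N)[CH:7](O)O`, is an open-chain enamine: C6-C9 rises to a double bond, C7-C9 drops to a single bond, and C7 now bears the former H5 and the two hydroxyl groups. Geometries from B3LYP-D3(BJ)/def2-SVP; on them electronic energies in the gas phase, barriers from the minimum at the reactant end of the path. +1.4 kcal/mol: by so much this step's barrier moves from M06-2X/def2-TZVP, 65.7 kcal/mol, to ωB97M-V/def2-TZVP, 67.1 kcal/mol. The 50 steps of its class computed alike show +1.3 kcal/mol in the median for that change, eight of ten between -0.1 kcal/mol and +2.0 kcal/mol: this step lies inside that span. A median move of +1.3 kcal/mol is less than the scatter around it: the allowance counts for more than the median; what carries over to a next step computed alike is the barrier at M06-2X/def2-TZVP plus the class's median, with an allowance of 1.4 kcal/mol, as an estimate of the barrier at ωB97M-V/def2-TZVP: in the class itself that held for eight of ten or more of the steps. Taken as it is, this step's barrier at M06-2X/def2-TZVP misses the one at ωB97M-V/def2-TZVP by 1.4 kcal/mol; the sum with the median, 67.0 kcal/mol, is 0.1 kcal/mol off, within the allowance. The 50 steps counted include this step.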